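`C[C:8]1=[N:2][O:7][C:3](C)([C:4](N)=O)C1`

On seeing the structures, the forecaster reasoned that the carboxamide carbon C4 would have to travel across the five-membered ring. What can be read off the drawing without any calculation? The reactant is `C[C:8]1=[N:2][O:7][C:3](C)([C:4](N)=O)C1` and the product is `C[C-:3]1C[C@:8](C)([C:4](N)=O)[N:2]=[O+:7]1`. C3 carries a methyl group, the ring oxygen O7 and the amide carbon C4. The bond C3-C4 breaks and a new bond C4-C8 forms at the carbon that is double-bonded to N2 in the reactant. The product is drawn with a negative formal charge on C3 and a positive one on O7. The reacting atoms close a ring of four in the transition state.

What would have to be known to place the transition state along the path? The forecaster argued that a charge-separated product should lie high above the neutral reactant. It reasoned that the transition state should then look like the product, and it expected a late one. How would the two distances stand there? The forecaster pictured the migrating carbon bridging C3 and C8, and it thought that the two carbons were close enough for C4 to engage both. It expected the new bond to be the shorter of the two, and it expected the old bond to be already stretched. How high would the climb be? The forecaster judged that the substituents would offer no help to the developing charges. It thought that a shift of this kind without conjugative support would be costly in itself, and it expected the charged destination to add to the cost.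

Which numbers speak to the geometry? The end points come in as reference: the calculation gives C3-C4 at 1.55 Å at the reactant end of the path and C4-C8 at 1.57 Å at the product end of the path. At the saddle point the calculation gives lengths of 2.03 Å for C4-C8 and 2.34 Å for C3-C4 at the transition state. Is that point a true saddle? It carries a single imaginary frequency of 501i cm-1.

How far has each bond changed? A convention is needed here: charges are IAO charges and bond orders are Wiberg bond orders in the IAO basis. By that count, C4-C8 stands at 48% of its change in bond order at the transition state, and C3-C4 stands at 71% of its change in bond order. Over both bonds, on average the two forming and breaking bonds stand at 60% of their change in bond order. As for the course of the path, along the path the bonds change in one stage.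

What does the climb cost? The convention comes in here: unless something else is named, an energy here is an electronic energy at B3LYP-D3(BJ)/def2-SVP in the gas phase, and a barrier is counted from the minimum at the reactant end of the path. The calculation gives a barrier of 63.2 kcal/mol in electronic energy above the minimum at the reactant end of the path at B3LYP-D3(BJ)/def2-SVP in the gas phase. The far end of the path is reached with a reaction energy of 42.6 kcal/mol in electronic energy between the minima at the two ends of the path at B3LYP-D3(BJ)/def2-SVP in the gas phase.

Now the verdicts, item by item. On the forming bond: the blind forecast of 2.05 Å for C4-C8 at the transition state came out 0.02 Å too long, which counts as a hit. On the breaking bond: the forecast of 2.20 Å for C3-C4 came out 0.14 Å too short, which counts as a hit. On the place of the transition state along the path: the blind forecast that the transition state would be late does not hold: the transition state is central. On the barrier: the blind forecast of 58.0 kcal/mol for the barrier in electronic energy above the minimum at the reactant end of the path at B3LYP-D3(BJ)/def2-SVP in the gas phase came out 5.2 kcal/mol too low.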